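The question is how high the barrier of this step stands, and what each level of theory does to that number at this one saddle point.

Read the structures as drawn first: `C[C:6](C)=[N+:8]=[N-:2].c1coc([C:4]#[N:9])n1>>C[C:6]1(C)[N:8]=[N:2][N:9]=[C:4]1c1ncco1`. C6 carries two methyl groups and is joined to N8, and N8 is joined to the terminal N2. C4 is the carbon of the cyano group, triple-bonded to N9. C4 sits on a carbon of a five-membered ring, and that ring carbon stands between the ring oxygen and the ring nitrogen.

The step drawn here, read from left to right, is a 1,3-dipolar cycloaddition of a diazo compound to a cyano group.

Two bonds form: C6-C4 joins the two methyl-bearing carbon to the cyano carbon, and N2-N9 joins the terminal nitrogen to the cyano nitrogen. C6-N8 drops to a single bond, and C4-N9 drops to a double bond. The product holds a new five-membered ring of C6, N8, N2, N9 and C4, with both methyl groups on C6 and the first ring on C4. At the saddle point the reacting atoms form a ring of five atoms.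

The saddle point and the minima on both sides were optimised at B3LYP-D3(BJ)/def2-SVP, and every other level is a single point on those geometries. Here the level is B3LYP-D3(BJ)/def2-SVP in the gas phase, energies are told in electronic energy and a barrier is measured from the separated molecules, save where something else is named.

What does each change of level do to the barrier? Keeping the basis set of the geometry's own level, in electronic energy in the gas phase, the change from B3LYP-D3(BJ)/def2-SVP to B3LYP/def2-SVP//B3LYP-D3(BJ)/def2-SVP raises the barrier, counted from the separated molecules, by 7.6 kcal/mol. Keeping the functional and taking another basis set, in electronic energy in the gas phase, the change from B3LYP-D3(BJ)/def2-SVP to B3LYP-D3(BJ)/6-31G(d)//B3LYP-D3(BJ)/def2-SVP lowers the barrier, counted from the separated molecules, by 1.5 kcal/mol. On that second basis set with another functional, in electronic energy in the gas phase, the change from B3LYP-D3(BJ)/def2-SVP to M06-2X/6-31G(d)//B3LYP-D3(BJ)/def2-SVP raises the barrier, counted from the separated molecules, by 1.2 kcal/mol. Back on the basis set of the geometry's own level with a further functional, in electronic energy in the gas phase, the change from B3LYP-D3(BJ)/def2-SVP to ωB97X-D/def2-SVP//B3LYP-D3(BJ)/def2-SVP raises the barrier, counted from the separated molecules, by 2.3 kcal/mol.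

How high is the barrier itself at each level? One further level joins the series here, PBE0-D3(BJ)/def2-TZVP, with a basis set of its own. In the same order, with the saddle point and the minima on both sides kept as optimised at B3LYP-D3(BJ)/def2-SVP, the barrier in electronic energy above the separated molecules in the gas phase comes to 6.4 kcal/mol at B3LYP-D3(BJ)/def2-SVP, 14.0 kcal/mol at B3LYP/def2-SVP, 4.9 kcal/mol at B3LYP-D3(BJ)/6-31G(d), 7.6 kcal/mol at M06-2X/6-31G(d), 7.5 kcal/mol at PBE0-D3(BJ)/def2-TZVP and 8.7 kcal/mol at ωB97X-D/def2-SVP.

Now the reaction energies, for the passage from the two starting molecules to the ring. What separates the two sides of the step, level by level? The calculation starts from a -22.4 kcal/mol reaction energy at B3LYP-D3(BJ)/def2-SVP in the gas phase, in electronic energy, between the separate, relaxed molecules of the two sides. Keeping the basis set, the step comes to a -15.1 kcal/mol reaction energy at B3LYP/def2-SVP//B3LYP-D3(BJ)/def2-SVP in the gas phase, in electronic energy, between the separate, relaxed molecules of the two sides. Keeping the functional and taking the second basis set, the entry is a -25.8 kcal/mol reaction energy at B3LYP-D3(BJ)/6-31G(d)//B3LYP-D3(BJ)/def2-SVP in the gas phase, in electronic energy, between the separate, relaxed molecules of the two sides. Another functional on that basis set brings a -28.4 kcal/mol reaction energy at M06-2X/6-31G(d)//B3LYP-D3(BJ)/def2-SVP in the gas phase, in electronic energy, between the separate, relaxed molecules of the two sides. The level with its own basis set has a -29.1 kcal/mol reaction energy at PBE0-D3(BJ)/def2-TZVP//B3LYP-D3(BJ)/def2-SVP in the gas phase, in electronic energy, between the separate, relaxed molecules of the two sides. The series closes with a -28.0 kcal/mol reaction energy at ωB97X-D/def2-SVP//B3LYP-D3(BJ)/def2-SVP in the gas phase, in electronic energy, between the separate, relaxed molecules of the two sides.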